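Before anyone quotes one barrier for this step, what has to be known? Start with the drawing: `Fc1cccc([CH2:7][OH:5])c1.COC[CH:6]=[O:4]>>Fc1cccc([CH:7]=[O:5])c1.COC[CH2:6][OH:4]`. C7 carries the hydroxyl oxygen O5 and stands on a benzene ring with a fluorine in the meta position. C6 is a carbonyl carbon, and its neighbour is a methylene group bearing a methoxy group. Two bonds form, H7-C6 and H5-O4, and two break, H7-C7 and O5-H5. C6-O4 drops to a single bond, and C7-O5 rises to a double bond. As drawn, from left to right, this step is an uncatalysed transfer of two hydrogens from an alcohol to a carbonyl group.

One saddle point lies between these two ends, yet several numbers can be attached to it. Which energy, counted from which zero? At which level of theory, and in which medium? A sceptic asks all of these before accepting a figure.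

The convention comes first: unless the sentence names something else, read every energy as electronic energy at ωB97M-V/def2-TZVP on geometries from B3LYP-D3(BJ)/def2-SVP in the gas phase and every barrier as measured from the separated molecules. On that footing the climb to the saddle point comes out as a barrier of 24.3 kcal/mol at ωB97M-V/def2-TZVP//B3LYP-D3(BJ)/def2-SVP in the gas phase, in electronic energy, above the separated molecules. But the separated molecules are one starting point, and the two partners also form a complex at the reactant end of the path. What does the count look like from there? The calculation then gives a barrier of 31.7 kcal/mol at ωB97M-V/def2-TZVP//B3LYP-D3(BJ)/def2-SVP in the gas phase, in electronic energy, above the complex of the two partners. How far apart do the two zeros lie at the level of the geometries? Counted from the complex of the two partners the barrier in electronic energy at B3LYP-D3(BJ)/def2-SVP in the gas phase is 10.8 kcal/mol higher than counted from the separated molecules. One caution: in a basis of this size each partner borrows the other's basis functions once the two are close, which lowers the complex and the transition state by a few kcal/mol against the separated molecules (basis-set superposition).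

Now hold the structures still and change only the method. What does each level make of the same saddle point? One set of structures, the saddle point and the minima on both sides as optimised at B3LYP-D3(BJ)/def2-SVP, gives a barrier in electronic energy above the separated molecules in the gas phase of 15.1 kcal/mol at B3LYP-D3(BJ)/def2-SVP, 18.3 kcal/mol at B3LYP-D3(BJ)/6-31G(d), 22.2 kcal/mol at M06-2X/6-31G(d), 19.3 kcal/mol at ωB97X-D/def2-SVP and 24.3 kcal/mol at ωB97M-V/def2-TZVP. How large is each shift against the level of the geometries? Take the same functional first: with B3LYP-D3(BJ)/def2-SVP as the reference, B3LYP-D3(BJ)/6-31G(d)//B3LYP-D3(BJ)/def2-SVP gives a barrier, counted from the separated molecules, that is 3.2 kcal/mol higher, in electronic energy in the gas phase. Then a change of functional: with B3LYP-D3(BJ)/def2-SVP as the reference, M06-2X/6-31G(d)//B3LYP-D3(BJ)/def2-SVP gives a barrier, counted from the separated molecules, that is 7.1 kcal/mol higher, in electronic energy in the gas phase. And a further one, on the original basis set: with B3LYP-D3(BJ)/def2-SVP as the reference, ωB97X-D/def2-SVP//B3LYP-D3(BJ)/def2-SVP gives a barrier, counted from the separated molecules, that is 4.2 kcal/mol higher, in electronic energy in the gas phase.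

Last comes the medium. What does a continuum do to the count? Going from the gas phase to a conductor-like polarizable continuum model of acetonitrile at B3LYP-D3(BJ)/def2-SVP, in electronic energy, raises the barrier, counted from the separated molecules, by 3.4 kcal/mol. With the other model of the same solvent, going from the gas phase to the SMD (solvation model based on density) continuum model of acetonitrile at B3LYP-D3(BJ)/def2-SVP, in electronic energy, raises the barrier, counted from the separated molecules, by 2.4 kcal/mol. Going from the gas phase to a conductor-like polarizable continuum model of toluene at B3LYP-D3(BJ)/def2-SVP, in electronic energy, raises the barrier, counted from the separated molecules, by 1.9 kcal/mol. With the other model of that second solvent, going from the gas phase to the SMD (solvation model based on density) continuum model of toluene at B3LYP-D3(BJ)/def2-SVP, in electronic energy, moves the barrier, counted from the separated molecules, by 1.0 kcal/mol: the two values count as about the same.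

Where does the step lead? The step has a reaction energy of -6.1 kcal/mol at B3LYP-D3(BJ)/def2-SVP in the gas phase, in electronic energy, between the minima at the two ends of the path. The path shows a reaction energy of -3.7 kcal/mol at ωB97M-V/def2-TZVP//B3LYP-D3(BJ)/def2-SVP in the gas phase, in electronic energy, between the minima at the two ends of the path.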